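I look at `C=[C:1](C)[CH:9](N)[CH:8](C)[NH:5]O>>C/[CH:8]=[CH:9]/N.C=[C:1](C)[NH:5]O`. The forecaster thought of a fragmentation in one motion, with one molecule cut into two.

I need to read the structure before I follow that thought. C1 carries the methylene end and a methyl group. C9 is the next carbon along the chain, and it carries the amino group. C8 comes next, with a methyl group of its own. N5 sits on C8 and carries the hydroxyl group. That is the whole reactant, `C=C(C)C(N)C(C)NO`.

Now I compare the two sides. N5 sits on C1 in `C=[C:1](C)[NH:5]O`, so N5-C1 forms. C1 has lost its link to the chain, so C9-C1 breaks. N5 has left C8, so C8-N5 breaks. The remaining fragment is `C/[CH:8]=[CH:9]/N`, and there C9-C8 rises to a double bond. That makes one bond formed and two bonds broken. I commit to that list.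

Now I follow the forecaster's reasoning. The forecaster pictured a ring of four atoms at the transition state: N5, C8, C9 and C1. It reasoned that no hydrogen would move. The forecaster inferred that the nitrogen would shift from C8 onto C1 as the central carbon-carbon bond broke. The forecaster judged such a ring poorly aligned for orbital overlap. That ring should cost energy. The forecaster argued that the amino group on C9 could push electron density into the breaking bond. It reasoned that the hydroxyl group would make N5 a reasonable leaving group from C8. The forecaster assumed that the methyl groups would do nothing to lower the barrier. The forecaster concluded that the helpful groups would moderate the barrier. It guessed a length at the transition state for N5-C1 and another for C9-C1. The forecaster pictured a geometry resembling neither end of the path. It expected a central transition state.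

I turn to the calculation, and I take the energies next. Barriers are counted from the minimum at the reactant end of the path; unless something else is named they are given in electronic energy, in the gas phase, at ωB97M-V/def2-TZVP//B3LYP-D3(BJ)/def2-SVP. The two ends of the step are separated by a reaction energy of 11.4 kcal/mol in electronic energy between the minima at the two ends of the path at ωB97M-V/def2-TZVP//B3LYP-D3(BJ)/def2-SVP in the gas phase. For the climb itself, the calculation gives a barrier in electronic energy above the minimum at the reactant end of the path at ωB97M-V/def2-TZVP//B3LYP-D3(BJ)/def2-SVP in the gas phase that comes to 81.7 kcal/mol. The blind forecast of 52.0 kcal/mol for the barrier in electronic energy above the minimum at the reactant end of the path at ωB97M-V/def2-TZVP//B3LYP-D3(BJ)/def2-SVP in the gas phase was 29.7 kcal/mol too low.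

I move from energy to geometry, and I begin with the carbon-carbon bond that breaks. The reactant has C9-C1 at 1.53 Å at the reactant end of the path. The optimised structure then has C9-C1 at 2.11 Å at the transition state. The forecast of 2.15 Å for C9-C1 was 0.04 Å too long, which counts as a hit.

The new bond is next. The product has N5-C1 at 1.41 Å at the product end of the path. The saddle region of the computed path has N5-C1 at 1.52 Å at the transition state. The forecast of 2.05 Å for N5-C1 was 0.53 Å too long.

One breaking bond remains. The reactant has C8-N5 at 1.47 Å at the reactant end of the path, and the computed path then reaches C8-N5 at 1.68 Å at the transition state.

Lengths alone leave the look of the transition state open, so I need another measure. By bond order is meant the Wiberg bond order in the IAO basis, by charge the IAO charge, at B3LYP-D3(BJ)/def2-SVP. The new bond has a bond order of 0.88 for N5-C1 at the transition state. The chain has a bond order of 1.12 for C9-C8. I set the two breaking bonds side by side. The bond order of C9-C1 at the transition state, 0.39, is smaller than that of C8-N5, 0.69.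

I check the charges on the two atoms of the new bond. The calculation has N5 with a charge of -0.24 e at the reactant end of the path and N5 with a charge of 0.01 e at the transition state. On the other atom it has C1 with a charge of 0.02 e at the reactant end of the path and C1 with a charge of 0.09 e at the transition state.

Now I ask how far each bond has come. N5-C1 has made 81% of its change in bond order. C9-C1 has made 60% of its change in bond order. C8-N5 has made 31% of its change in bond order. The timing of the changes comes out as a synchronicity of 0.77 at the transition state. Along the path the bonds change in one stage. On average the three forming and breaking bonds stand at 57% of their change in bond order at the transition state. The blind forecast that the transition state would be central holds: the saddle point is central.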